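`C1CC1[N+:7](=[CH2:3])[O-:8].N#C/[CH:9]=[CH:2]\C#N>>N#C[C@@H:9]1[CH2:3][N:7](C2CC2)[O:8][C@@H:2]1C#N`

`C=CC[N+:7](=[CH2:3])[O-:8].N#C/[CH:9]=[CH:2]\C#N>>C=CC[N:7]1[CH2:3][C@@H:9](C#N)[C@@H:2](C#N)[O:8]1`

The two reactions drawn here belong to one class: read from left to right, each is a 1,3-dipolar cycloaddition of a nitrone to an alkene.

One change separates the two drawings: the group on N7. The cyclopropyl member has a three-membered carbon ring there, bonded to N7 through one ring carbon; the allyl member has a methylene carbon on N7 that leads on to a terminal carbon-carbon double bond. Everything else is drawn alike. The nitrone has C3, a methylene end, double-bonded to N7, and O8 single-bonded to N7, with a formal plus on N7 and a formal minus on O8. One molecule serves as the alkene partner in both members: C9 double-bonded to C2, each carbon with one cyano group and one hydrogen, the two cyano groups on one side of the double bond. Two bonds form, C3-C9 and O8-C2. C3-N7 drops to a single bond, and C9-C2 drops to a single bond. The varied group stands on N7, which forms neither new bond; N7 is directly joined to C3 and O8, the atoms that do. The cyclopropyl ring and the allyl double bond take no part in the drawn change. Each product is a neutral saturated five-membered ring, running N7, C3, C9, C2, O8, with cyano groups on C9 and C2 and the varied group still on N7.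

The two barriers have one kind of zero: the separated molecules; gaps of 1.0 kcal/mol or less are left uncalled; the geometries come from the gas phase for both media; all barriers here are electronic energies from one level, B3LYP-D3(BJ)/def2-SVP.

In the gas phase one finds a barrier of 3.9 kcal/mol for the cyclopropyl member and of 2.2 kcal/mol for the allyl member; the gap is 1.7 kcal/mol, and the lower barrier is the allyl member's.

For the cyclopropyl member the barrier in a conductor-like polarizable continuum model of toluene is 3.9 kcal/mol, for the allyl member it is 2.4 kcal/mol; the gap is 1.5 kcal/mol, and the lower barrier is the allyl member's.

With the change of medium the cyclopropyl member's barrier moves by 0.0 kcal/mol and the allyl member's by +0.2 kcal/mol; the gap between the two, counted as the allyl member's barrier less the cyclopropyl member's, changes from -1.7 kcal/mol to -1.5 kcal/mol, by 0.2 kcal/mol.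

Across 161 counted pairs of 208 reactions in this class, by size, the median move is 1.5 kcal/mol for a barrier and 0.2 kcal/mol for a gap, and eight gaps of ten move by 0.5 kcal/mol or less; among the 97 pairs with a called gap in the gas phase the order is the same in the conductor-like model of toluene for 87, the other way round for none and too close to call for 10; this pair is among those counted.

Where a further pair of the class comes in, the gap in the conductor-like model of toluene is estimated as the gap in the gas phase, plus or minus 0.5 kcal/mol in eight cases of ten; the barriers themselves move at least twice as far: 1.5 kcal/mol in the median against 0.2 kcal/mol; what is counted is how the change of medium carries through a pair, not the error of the continuum model.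

This pair's own move of the gap, 0.2 kcal/mol, lies within the 0.5 kcal/mol of eight in ten; the order of the two holds, with the allyl member the lower in the gas phase as in the conductor-like model of toluene.

How often such an estimate holds was counted on some computed cases of the class; for further cases it may hold less often.

The members are compared by their exo transition states, and the endo ones are left out.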